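What does this step change at its reacting atoms, from one side of the drawing to the other? On the left side, `C/[N:5]=[C:6](\C(F)(F)F)[O:1][c:2]1ccc(C=O)cc1`, C6 carries a trifluoromethyl group, N5 carries a methyl group, and C2 is a carbon of a benzene ring with a formyl group para to it. This molecule is an aryl imidate: C6 is double-bonded to N5 and single-bonded to O1, and O1 links C6 to the ring at C2. On the right side stands `C[N:5]([C:6](C(F)(F)F)=[O:1])[c:2]1ccc(C=O)cc1`, an amide isomeric with it, in which O1 is the carbonyl oxygen on C6 and N5 is the amide nitrogen. The step drawn here, read from left to right, is a Chapman rearrangement. Reading the two drawings atom by atom, C2 passes from O1 to N5: C2-N5 forms and C2-O1 breaks. O1-C6 rises to a double bond, and C6-N5 drops to a single bond. On the left, O1 has two carbon neighbours, C2 and C6; on the right, C6 is its single neighbour. N5 has two carbon neighbours on the left, the methyl carbon and C6; on the right it has three, the methyl carbon, C6 and C2, each joined by a single bond. The ring atom C2 has oxygen as its neighbour outside the ring on the left and nitrogen on the right, and N5 stands para to the formyl group in the product. The geometries come from B3LYP-D3(BJ)/def2-SVP and stay the same at both levels; the energies are electronic, in the gas phase; reaction energies are differences between the reactant and the product, each at its lowest located minimum. At B3LYP/def2-SVP this step's reaction energy is -17.9 kcal/mol; at B3LYP-D3(BJ)/def2-SVP it is -20.3 kcal/mol: a shift of -2.4 kcal/mol. Within the class, over 151 counted steps, the median shift is -2.4 kcal/mol, with eight of ten between -3.4 kcal/mol and -1.7 kcal/mol; this step is among those counted and lies inside that span. For a further step of this class, take 2.4 kcal/mol off the value at B3LYP/def2-SVP, and the result estimates that step's reaction energy at B3LYP-D3(BJ)/def2-SVP, with a margin of 1.0 kcal/mol (how far that span reaches from its median); the margin tells how well the one level can stand in for the other in this class, not how accurate either is. On this step -17.9 kcal/mol less 2.4 kcal/mol gives -20.3 kcal/mol, which is the value computed at B3LYP-D3(BJ)/def2-SVP to the tenth.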